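Look at this reaction with me: `c1ccc([N+:8](=[CH2:1])[O-:9])cc1.CO[C:3]#[C:4]C>>CO[C:3]1=[C:4](C)[O:9][N:8](c2ccccc2)[CH2:1]1`. The forecaster reasoned that the methoxy group on C3 would make the triple bond electron-rich and would push electron density toward the methyl-bearing C4. As drawn, from left to right, this step is a 1,3-dipolar cycloaddition of a nitrone to an alkyne. Partner A is `[CH2:1]=[N+:8]([O-:9])c1ccccc1`, which bears C1, N8 and O9, and partner B is `C[C:4]#[C:3]OC`, which bears C3 and C4.

What can you read off the drawing before anyone does any arithmetic? Two bonds form, C1-C3 and O9-C4, and a ring of five atoms closes through C1, N8, O9, C4 and C3. Partner A brings three of those ring atoms and partner B brings the other two. C1-N8 drops to a single bond. C3-C4 is drawn triple on the left and double on the right. The phenyl group stays on N8, the methoxy group stays on C3, and the methyl group stays on C4.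

So how high should the barrier be? The forecaster pictured C1 as the electrophilic end of the dipole and O9 as its nucleophilic end. It reasoned that joining C1 to the methoxy-bearing C3 would give the less polarized of the two possible orientations. The electronic help should then be modest, and the barrier should sit somewhat above that of a very well matched nitrone and alkyne. The forecaster also assumed that an alkyne would be a slightly worse dipolarophile than the matching alkene because its linear unit would have to bend.

And what should the saddle point look like? The forecaster judged the two ends to be poorly differentiated, and it expected the two new bonds to be close in length. The forecaster reasoned that the methoxy group on C3 would slightly hold back the approach of C1, and that the methyl group on C4 was small. It expected C1-C3 to be the slightly longer of the two. It also expected a central transition state, lying roughly midway along the reaction coordinate.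

Now you can turn to the calculation. Before any energy, a word on the convention: energies are given in electronic energy at PBE0-D3(BJ)/def2-TZVP//B3LYP-D3(BJ)/def2-SVP in the gas phase and a barrier is counted from the separated molecules, unless something else is named. How many stages does the path have? The path runs in one stage. How high is the barrier? The calculation starts from a barrier that comes to 5.3 kcal/mol in electronic energy above the separated molecules at B3LYP-D3(BJ)/def2-SVP in the gas phase. Beside it stands a barrier that comes to 8.0 kcal/mol in electronic energy above the separated molecules at PBE0-D3(BJ)/def2-TZVP//B3LYP-D3(BJ)/def2-SVP in the gas phase. The blind forecast of 18.0 kcal/mol for the barrier in electronic energy above the separated molecules at PBE0-D3(BJ)/def2-TZVP//B3LYP-D3(BJ)/def2-SVP in the gas phase turned out 10.0 kcal/mol too high.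

What happens over the whole step? Here you find a -59.3 kcal/mol reaction energy in electronic energy between the separate, relaxed molecules of the two sides at PBE0-D3(BJ)/def2-TZVP//B3LYP-D3(BJ)/def2-SVP in the gas phase.

What does each partner pay in distortion to reach the saddle point? The electronic distortion energy of partner A at B3LYP-D3(BJ)/def2-SVP in the gas phase, 8.1 kcal/mol, is smaller than that of partner B, 9.7 kcal/mol. Against these stands an electronic interaction energy of -12.4 kcal/mol between the two distorted partners at the transition state at B3LYP-D3(BJ)/def2-SVP in the gas phase.

Now for the geometry, one new bond at a time. The optimised saddle point has C1-C3 at 2.15 Å at the transition state. The forecast of 2.25 Å for C1-C3 turned out 0.10 Å too long, which counts as a hit. The other new bond comes in with O9-C4 at 2.36 Å. The forecast of 2.20 Å for O9-C4 turned out 0.16 Å too short. The guess that C1-C3 would be the slightly longer of the two new bonds does not hold: it is the shorter at the saddle point. For scale, the finished ring has C1-C3 at 1.50 Å at the product end of the path and O9-C4 at 1.38 Å.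

How far have the bonds come in electronic terms? You need one more convention here: by bond order is meant the Wiberg bond order in the IAO basis, by charge the IAO charge, at B3LYP-D3(BJ)/def2-SVP. At the saddle point you see C1-C3 with a bond order of 0.32 at the transition state and O9-C4 with a bond order of 0.21. Among the bonds the two molecules bring with them, the computed structure has C1-N8 with a bond order of 1.37, C3-C4 with a bond order of 2.39 and N8-O9 with a bond order of 1.25. Put as progress, C1-C3 has made 32% of its change in bond order, and O9-C4 has made 21% of its change in bond order. The two forming bonds have made 26% of their change in bond order on average.

Where on the path does that put the saddle point? The blind forecast that the transition state would be central does not hold: the saddle point is early.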